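`Fc1ccccc1[C:8]#[N+:5][S-:3].C[C:9]#[C:2]CO`

Let us start at the board with what sits on the reacting atoms. The nitrile sulfide `Fc1ccccc1[C:8]#[N+:5][S-:3]` is common to all four members: C8 carries an ortho-fluorophenyl ring, C8 is bonded to N5, and N5 is bonded to the terminal sulfur S3. On the alkyne side, C9 carries a methyl group in every member. The neighbouring alkyne carbon, C2, carries the group that varies. In `C[C:9]#[C:2]CO` that group is hydroxymethyl; `C[C:9]#[C:2]SC` has methylthio, `C[C:9]#[C:2]OC` has methoxy and `C[C:9]#[C:2]Br` has bromo. We can sort them as drawn. Methylthio and methoxy are attached to C2 through sulfur and oxygen, hydroxymethyl is attached through a carbon that bears the hydroxyl, and bromo is one halogen atom on C2. The variation therefore sits directly on a reacting atom. The event we draw is the same each time, and `Fc1ccccc1[C:8]#[N+:5][S-:3].C[C:9]#[C:2]CO>>C[c:9]1[s:3][n:5][c:8](-c2ccccc2F)[c:2]1CO` serves as our example. Two bonds form, C8-C2 and S3-C9. The product `Cc1snc(-c2ccccc2F)c1CO` carries a five-membered ring.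

What would one expect from the structures? The forecaster reasoned that S3 would be the nucleophilic end of the nitrile sulfide and C8 the electrophilic end. It expected the easiest reaction with C9 electron-poor and C2 electron-rich. A strong donor on C2 would push electron density onto C9 and would reverse that polarity. It would also raise the acceptor orbital of the alkyne and would weaken the main orbital interaction. The forecaster judged that methoxy would be the strongest donor of the four and would give the highest barrier. Methylthio should be a donor too, easier than methoxy and harder than a neutral group. Hydroxymethyl should act as the neutral reference. The forecaster reasoned that bromo would be mildly withdrawing and would give the lowest barrier.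

Time to put energies on the board. Our convention: unless something else is named, an energy here is an electronic energy at ωB97M-V/def2-TZVP on geometries from B3LYP-D3(BJ)/def2-SVP in the gas phase, and a barrier is counted from the separated molecules. The blind forecast that the barriers would rise in the order the bromo member, the hydroxymethyl member, the methylthio member and the methoxy member does not hold: in rising order of the barrier in electronic energy above the separated molecules at ωB97M-V/def2-TZVP//B3LYP-D3(BJ)/def2-SVP in the gas phase: the methylthio member, 10.9 kcal/mol; the bromo member, 12.2 kcal/mol, and the hydroxymethyl member, 12.2 kcal/mol, about the same; the methoxy member, 13.4 kcal/mol. We note a range of 2.5 kcal/mol between the lowest and the highest value of the barrier in electronic energy above the separated molecules at ωB97M-V/def2-TZVP//B3LYP-D3(BJ)/def2-SVP in the gas phase in the series. Beside it goes a range of 2.1 kcal/mol between the lowest and the highest value of the barrier in electronic energy above the separated molecules at B3LYP-D3(BJ)/def2-SVP in the gas phase in the series.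

Now we look at the saddle points themselves. A word on terms: by bond order is meant the Wiberg bond order in the IAO basis, at B3LYP-D3(BJ)/def2-SVP. The transition state is early in all four members. Take one saddle point as a case: C8-C2 stands at 18% of its change in bond order at the transition state of the methylthio member, and S3-C9 stands at 20% of its change in bond order. At the transition state of the methylthio member, S3-C9 and C8-C2 are about equally far along. A second case: C8-C2 stands at 19% of its change in bond order at the transition state of the methoxy member, and S3-C9 stands at 18% of its change in bond order. At the transition state of the methoxy member, C8-C2 and S3-C9 are about equally far along.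

What does the S3-C9 contact measure at each saddle point? In rising order of the length of S3-C9 at the transition state: the methylthio member, 2.68 Å; the hydroxymethyl member, 2.72 Å, and the bromo member, 2.73 Å, about the same; the methoxy member, 2.79 Å. Does that distance go along with the barrier? Among the four members, in every pair that differs in both, the lower barrier in electronic energy above the separated molecules at ωB97M-V/def2-TZVP//B3LYP-D3(BJ)/def2-SVP in the gas phase goes with the shorter S3-C9 distance at the transition state. Now the reaction energies of the four members. In rising order of the reaction energy in electronic energy between the separate, relaxed molecules of the two sides at ωB97M-V/def2-TZVP//B3LYP-D3(BJ)/def2-SVP in the gas phase: the methoxy member, -90.2 kcal/mol, and the bromo member, -89.9 kcal/mol, about the same; the hydroxymethyl member, -87.2 kcal/mol; the methylthio member, -85.1 kcal/mol. Does the reaction energy go along with the barrier? Among the four members, in every pair that differs in both, the lower barrier in electronic energy above the separated molecules at ωB97M-V/def2-TZVP//B3LYP-D3(BJ)/def2-SVP in the gas phase goes with the higher reaction energy between the separate, relaxed molecules of the two sides; in one further pair the barrier differs though the reaction energy does not.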